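Bonds to make and break in `COc1ccc([SiH2:8][C:9](C)=[O:5])cc1>>COc1ccc([SiH2:8][O:5][C:9]C)cc1`: Si8-O5 forms, Si8-C9 breaks. As drawn, from left to right, this step is a 1,2-shift of silicon from carbon to oxygen in an acylsilane. Note to self on the reactant: it's an acetyl group on silicon. C9 carries a methyl group, a double bond to O5 and a single bond to Si8. Si8 has four neighbours: C9, two hydrogens and one carbon of a benzene ring, and that ring has a methoxy group para to silicon. O5 is terminal, bonded to C9 alone. Si8 and O5 are both attached to C9 and have no bond between them, so the atoms to watch are the chain Si8, C9, O5. In the product, O5 is the bridging atom, with single bonds to Si8 and C9. C9-O5 drops to a single bond. C9 ends with two neighbours, O5 and the methyl carbon, and carries no hydrogen: as drawn, it's a carbene carbon. Si8 now holds O5 in the position where it held C9. Every barrier here is an electronic energy at B3LYP-D3(BJ)/def2-SVP; the geometries are those optimised in the gas phase, and a solvent model enters by single-point energies on them; a barrier is counted from the reactant at its lowest located minimum. For this step a barrier of 35.0 kcal/mol in the gas phase stands beside one of 35.4 kcal/mol in a conductor-like polarizable continuum model of toluene, and the shift is +0.4 kcal/mol. Taking the 105 counted steps of the class together, the same change of medium shifts the barrier by +0.5 kcal/mol in the median, and by +0.1 kcal/mol to +0.9 kcal/mol in eight of ten; this step is one of the counted; it lies within that span. If a further step of this class is in question, its barrier in the gas phase plus 0.5 kcal/mol stands for the one in the conductor-like model of toluene, plus or minus 0.4 kcal/mol, the span's greatest distance from the median; no error of a continuum model is in that margin, only the spread of the shift; at 0.4 kcal/mol the margin is over half of the median's 0.5 kcal/mol: the rule says which way the barrier shifts rather than how far. With this step's own numbers the rule reads 35.0 kcal/mol plus 0.5 kcal/mol, or 35.5 kcal/mol; in the conductor-like model of toluene the calculation finds 35.4 kcal/mol; the gap, 0.1 kcal/mol, lies inside the margin; with nothing added the gap would be 0.4 kcal/mol. On the same geometries the more reliable ωB97M-V/def2-TZVP gives this step a gas-phase barrier of 27.5 kcal/mol.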